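A: The forecaster had the structures, the bonds that change, the level and the medium in front of it. It had no number of the calculation, so every distance and every energy had to come from reading the drawing.

B: Then let us read the same drawing. What is on the page?

A: This step: `c1cc(/[CH:7]=[CH:2]/[CH2:5][B:4]2OCCO2)co1>>c1cc([C@H:7]([CH:2]=[CH2:5])[B:4]2OCCO2)co1`.

B: Walk me through the left side.

A: C7 carries the furan ring and one hydrogen, and it is double-bonded to C2. C2 is joined to C5, a methylene end, and C5 carries B4. Boron sits in a ring that also holds two oxygen atoms.

B: And the right side?

A: Now C7 bears the furan ring, B4 and one hydrogen, and it has become a stereocentre. C2 and C5 form a vinyl group at the end of the chain. B4-C7 forms and B4-C5 breaks, while C2-C7 drops to a single bond and C5-C2 rises to a double bond.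

A: The step drawn here, read from left to right, is a 1,3-borotropic shift of an allylboron compound.

B: What picture did the forecaster draw from that?

A: The forecaster pictured the empty p orbital on boron sliding along the three-carbon pi system. The transition state would be a cyclic array with boron bridging C5 and C7.

B: What would set the height of the barrier in that picture?

A: The forecaster reasoned that the two oxygen atoms would donate into the boron p orbital. That should make boron a weak acceptor, and it should damp the bonding that holds the bridged structure together. The barrier was expected to go up with it.

B: Does the furan ring enter the argument?

A: It enters twice. The forecaster argued that the ring would lose its conjugation with the double bond in the product. The product was expected to be a bit less stable, and that should push the transition state toward the product side. The ring was also thought to ease the start of the new bond by stabilising partial positive or radical-like character at C7. The forecaster concluded that these effects would balance and that the transition state would be central.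

B: Would boron sit closer to one carbon?

A: The forecaster expected a roughly symmetric bridge. Both boron-carbon distances should be stretched beyond a normal single bond.

B: Now the calculation. What kind of point is the saddle, and what kind of path runs through it?

A: The calculation locates a transition state with a single imaginary frequency of 468i cm-1, and the path has a single stage.

B: Take the breaking bond.

A: The optimised structures have B4-C5 at 1.57 Å at the reactant end of the path and B4-C5 at 1.91 Å at the transition state. The forecast of 2.12 Å for B4-C5 is 0.21 Å longer than the calculated value.

B: And the forming bond?

A: Along the computed path we meet B4-C7 at 1.82 Å and B4-C7 at 1.58 Å at the product end of the path. The blind forecast of 2.20 Å for B4-C7 at the transition state is 0.38 Å longer than the calculated value.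

B: How do the two compare at the saddle point?

A: B4-C7 at the transition state, 1.82 Å, is shorter than B4-C5, 1.91 Å.

B: How far has each bond come?

A: The charges are IAO charges and the bond orders are of Wiberg's kind, in the IAO basis, at B3LYP-D3(BJ)/def2-SVP. The saddle point carries a B4-C7 bond order of 0.50 at the transition state and a B4-C5 bond order of 0.45. Along the carbon chain it carries a C5-C2 bond order of 1.32 and a C2-C7 bond order of 1.19.

B: As a share of the full change?

A: B4-C7 has covered 54% of the way to its product bond order, and B4-C5 has covered 55% of the way to its product bond order. On average the two forming and breaking bonds stand at 54% of their change in bond order. At the transition state, B4-C5 and B4-C7 are about equally far along. The blind forecast that the transition state would be central holds: the transition state is central.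

B: That leaves the energy. Does a continuum medium move it?

A: Energies are given in electronic energy at B3LYP-D3(BJ)/def2-TZVP//B3LYP-D3(BJ)/def2-SVP in the gas phase, unless something else is named, and a barrier is counted from the reactant at its lowest located minimum. For the polar medium, going from the gas phase to the SMD (solvation model based on density) continuum model of acetonitrile at B3LYP-D3(BJ)/def2-SVP, in electronic energy, moves the barrier, counted from the reactant at its lowest located minimum, by 0.8 kcal/mol, which counts as about the same. For the other one, going from the gas phase to the SMD (solvation model based on density) continuum model of toluene at B3LYP-D3(BJ)/def2-SVP, in electronic energy, moves the barrier, counted from the reactant at its lowest located minimum, by 0.7 kcal/mol, which counts as about the same.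

B: How high is the climb, then?

A: Keeping the structures of the saddle point and of the minima on both sides as B3LYP-D3(BJ)/def2-SVP gave them, the barrier in electronic energy above the reactant at its lowest located minimum in the gas phase is 43.1 kcal/mol at B3LYP-D3(BJ)/def2-SVP, 41.5 kcal/mol at ωB97M-V/def2-TZVP, 42.6 kcal/mol at ωB97X-D/6-311+G(d,p), 42.7 kcal/mol at ωB97X-D/def2-TZVP and 45.4 kcal/mol at B3LYP-D3(BJ)/def2-TZVP. The blind forecast of 36.0 kcal/mol for the barrier in electronic energy above the reactant at its lowest located minimum at B3LYP-D3(BJ)/def2-TZVP//B3LYP-D3(BJ)/def2-SVP in the gas phase lies 9.4 kcal/mol under the calculated value.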